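Which alkyne carbon ends up bonded to the carbon that carries the vinyl group? The answer places the ethyl group in the product ring, and that is what a synthetic chemist wants to know before drawing a route.

Start with the two partners, `C=C/[CH:9]=[N+:8](/C)[CH2-:6]` and `CC[C:4]#[CH:7]`. The three-atom partner runs C9, N8, C6: C9 carries the vinyl group and one hydrogen, N8 carries a methyl group and a formal plus charge, and C6 is a methylene end with a formal minus charge. C9 and N8 are drawn with a double bond between them. The alkyne has the ethyl group on C4 and a hydrogen on C7. Each end of the three-atom chain has to meet one end of the triple bond, and then a five-membered ring closes.

That can happen in two ways. One is the substituted carbon at unsubstituted carbon path, drawn as `C=C/[CH:9]=[N+:8](/C)[CH2-:6].CC[C:4]#[CH:7]>>C=C[C@H:9]1[N:8](C)[CH2:6][C:4](CC)=[CH:7]1`. Here C9-C7 forms and C6-C4 forms, and the product is `C=C[C@@H:9]1[CH:7]=[C:4](CC)[CH2:6][N:8]1C`, with the ethyl group on the ring carbon bonded to C6. The other is the substituted carbon at substituted carbon path, drawn as `C=C/[CH:9]=[N+:8](/C)[CH2-:6].CC[C:4]#[CH:7]>>C=C[C@@H:9]1[N:8](C)[CH2:6][CH:7]=[C:4]1CC`. Here C9-C4 forms and C6-C7 forms, and the product is `C=C[C@H:9]1[C:4](CC)=[CH:7][CH2:6][N:8]1C`, with the ethyl group on the ring carbon bonded to C9. On both paths C9-N8 drops to a single bond, and the triple bond C4-C7 ends up as the ring double bond.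

Three things are open. How far have the new bonds come at each transition state? How high is each barrier? And what separates the two transition states?

Take the path that joins C9 to C7. Its reacting atoms form a ring of five atoms at the transition state. One convention is needed for any talk of progress: bond orders are Wiberg bond orders in the IAO basis, at B3LYP-D3(BJ)/def2-SVP. In the optimised structure, C6-C4 at the transition state of the substituted carbon at unsubstituted carbon path, 2.35 Å, is shorter than C9-C7, 2.51 Å. The two forming bonds have made 22% of their change in bond order on average at the transition state of the substituted carbon at unsubstituted carbon path.

Now the path that joins C9 to C4. Here too the reacting atoms form a ring of five atoms at the transition state. In this computed structure, C9-C4 at the transition state of the substituted carbon at substituted carbon path, 2.65 Å, is longer than C6-C7, 2.31 Å. The two forming bonds have made 21% of their change in bond order on average at the transition state of the substituted carbon at substituted carbon path.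

With both structures in hand, the next question for anyone planning this ring closure is the height of each barrier. The level is ωB97M-V/def2-TZVP//B3LYP-D3(BJ)/def2-SVP in the gas phase and the energies are given in electronic energy, unless something else is named; a barrier is counted from the separated molecules. The calculation sets the two paths side by side: the barrier in electronic energy above the separated molecules at ωB97M-V/def2-TZVP//B3LYP-D3(BJ)/def2-SVP in the gas phase on the substituted carbon at substituted carbon path, 1.8 kcal/mol, and that on the substituted carbon at unsubstituted carbon path, 2.8 kcal/mol, are about the same. The barrier in electronic energy above the separated molecules at ωB97M-V/def2-TZVP//B3LYP-D3(BJ)/def2-SVP in the gas phase of the substituted carbon at unsubstituted carbon path and that of the substituted carbon at substituted carbon path lie 0.9 kcal/mol apart, which counts as about the same. Where does that leave the opening question? The substituted carbon at substituted carbon path and the substituted carbon at unsubstituted carbon path lie too close to name a winner.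

What, then, sets the two transition states apart? Start with their position along the path: the transition state is early in both paths. Next, how evenly do the two new bonds share the work in each structure? The synchronicity at the transition state of the substituted carbon at substituted carbon path, 0.76, is smaller than that at the transition state of the substituted carbon at unsubstituted carbon path, 0.88. Mean bond progress is a separate question: the mean share of their change in bond order that the two forming bonds have made at the transition state of the substituted carbon at substituted carbon path, 21%, and that at the transition state of the substituted carbon at unsubstituted carbon path, 22%, are about the same.

What about the products themselves? Each ring is drawn with the same groups, and the position of the ethyl group is the difference. The reaction energy in electronic energy between the separate, relaxed molecules of the two sides at ωB97M-V/def2-TZVP//B3LYP-D3(BJ)/def2-SVP in the gas phase on the substituted carbon at substituted carbon path, -82.0 kcal/mol, and that on the substituted carbon at unsubstituted carbon path, -81.7 kcal/mol, are about the same. The geometry calculation carries its own pair of barriers: the barrier in electronic energy above the separated molecules at B3LYP-D3(BJ)/def2-SVP in the gas phase on the substituted carbon at substituted carbon path, -0.8 kcal/mol, is lower than that on the substituted carbon at unsubstituted carbon path, 0.9 kcal/mol.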